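The groups around the reacting atoms can be read straight off the drawing, `COC(=O)[C:7](C#N)=[N+:1]=[N-:9].COC(=O)O[CH:4]=[CH2:2]>>COC(=O)O[C@H:4]1[N:9]=[N:1][C@@:7](C#N)(C(=O)OC)[CH2:2]1`. C7 carries an ester group and a cyano group and is tied to the chain of N1 and N9. C4 carries the carbonate oxygen, and C2 is the plain methylene end of the double bond. The step drawn here, read from left to right, is a 1,3-dipolar cycloaddition of a diazo compound to an alkene. Two bonds form, C7-C2 and N9-C4, and a five-membered ring closes from C7, N1, N9, C4 and C2. C7-N1 and C2-C4 each drop to a single bond.

The forecaster reasoned that the ester and cyano groups made C7 strongly electrophilic, which is probably mistaken, as the electrophilic end of such a diazo compound is usually the terminal nitrogen, N9. It reasoned that the carbonate oxygen donated into the double bond and turned C2 into the nucleophilic end. The forecaster concluded that a well-matched pair should react readily, though bending the diazo compound should cost some conjugation. The forecaster reasoned that two sigma bonds replacing two pi bonds should release energy, and it expected the loss of the dipole's stabilisation to temper that.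

How high is the climb? What follows is electronic energy at ωB97M-V/def2-TZVP on geometries from B3LYP-D3(BJ)/def2-SVP in the gas phase, with each barrier counted from the separated molecules, wherever nothing else is named. The calculation gives a 23.4 kcal/mol barrier at ωB97M-V/def2-TZVP//B3LYP-D3(BJ)/def2-SVP in the gas phase, in electronic energy, above the separated molecules. The blind forecast of 13.0 kcal/mol for the barrier in electronic energy above the separated molecules at ωB97M-V/def2-TZVP//B3LYP-D3(BJ)/def2-SVP in the gas phase came out 10.4 kcal/mol too low.

The separated molecules are one starting point. The two partners also sit together in a complex at the reactant end of the path, and from that minimum the climb comes out as a 27.0 kcal/mol barrier at ωB97M-V/def2-TZVP//B3LYP-D3(BJ)/def2-SVP in the gas phase, in electronic energy, above the complex of the two partners.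

The saddle point and the minima can also be priced with other methods on the same geometries. On the geometries optimised at B3LYP-D3(BJ)/def2-SVP, the saddle point's and those of the minima on both sides, the barrier in electronic energy above the separated molecules in the gas phase comes to 17.2 kcal/mol at B3LYP-D3(BJ)/def2-SVP, 23.8 kcal/mol at ωB97X-D/6-311+G(d,p), 26.8 kcal/mol at ωB97X-D/def2-TZVP and 23.4 kcal/mol at ωB97M-V/def2-TZVP. Two of these barriers can also be read as shifts. With B3LYP-D3(BJ)/def2-SVP as the reference, ωB97X-D/6-311+G(d,p)//B3LYP-D3(BJ)/def2-SVP gives a barrier, counted from the separated molecules, that is 6.6 kcal/mol higher, in electronic energy in the gas phase. With B3LYP-D3(BJ)/def2-SVP as the reference, ωB97X-D/def2-TZVP//B3LYP-D3(BJ)/def2-SVP gives a barrier, counted from the separated molecules, that is 9.6 kcal/mol higher, in electronic energy in the gas phase.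

That leaves the ring product, `COC(=O)O[C@@H]1C[C@](C#N)(C(=O)OC)N=N1`, and where the step ends. The path closes with a -24.7 kcal/mol reaction energy at ωB97M-V/def2-TZVP//B3LYP-D3(BJ)/def2-SVP in the gas phase, in electronic energy, between the minima at the two ends of the path. The same two minima show a -14.1 kcal/mol reaction energy at B3LYP-D3(BJ)/def2-SVP in the gas phase, in electronic energy, between the minima at the two ends of the path. The separated species give a -28.5 kcal/mol reaction energy at ωB97M-V/def2-TZVP//B3LYP-D3(BJ)/def2-SVP in the gas phase, in electronic energy, between the separate, relaxed molecules of the two sides. The blind forecast of -31.0 kcal/mol for the reaction energy in electronic energy between the separate, relaxed molecules of the two sides at ωB97M-V/def2-TZVP//B3LYP-D3(BJ)/def2-SVP in the gas phase came out 2.5 kcal/mol too low.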